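The forecaster could see the drawn structures, the list of bonds that change, and the method that was going to be used. It could see no energy, no distance and no bond order. What the drawing shows is this: the starting material `[H]/N=[C:3](\[N:4]=[N:1]\[H])[CH:2](NC)[OH:7]` has a carbon, C2, that carries a hydroxyl group, a methylamino group and a hydrogen, and that is joined through C2-C3 to a carbon bearing an imine nitrogen and an azo unit. The products are the formamide `CN[CH:2]=[O:7]` and the cumulene fragment `N=[C:3]=[N:4][NH2:1]`. To get there, O7-H7 breaks, N1-H7 forms and C2-C3 breaks. In the drawing C2-O7 rises to a double bond, C3-N4 rises to a double bond, and N4-N1 drops to a single bond. The atoms H7, O7, C2, C3, N4 and N1 make up a ring of six, so the hydrogen can be handed across while the skeleton comes apart.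

From that the forecaster reasoned toward a barrier. It argued that the carbon bearing both oxygen and nitrogen should give up its hydroxyl hydrogen readily as the carbonyl group develops, and that the amide should be stabilised by the neighbouring nitrogen lone pair. It thought that both fragments would be well stabilised, so the barrier should lie below that of a plain hydrocarbon process of the same type. The forecaster judged that six-membered hydrogen transfers with polar ends and a carbonyl-forming driving force should share a typical barrier, and that this case would sit near it.

On the geometry, the forecaster pictured the hydrogen shared between oxygen and nitrogen. It reasoned that the receiving nitrogen would become basic as the azo group gives up its double bond, so the hydrogen should be somewhat past the midpoint of its journey. The old bond to oxygen was expected to be clearly stretched, and the new bond to nitrogen was expected to be only a little longer than that. The forecaster concluded that the transition state would be balanced between the two sides, which it called central.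

Now the calculation, starting with the hydrogen. At the outset the calculation gives O7-H7 measuring 0.97 Å at the reactant end of the path. At the saddle point it gives O7-H7 measuring 1.08 Å at the transition state. On this distance, the forecast of 1.20 Å for O7-H7 came out 0.12 Å too long, which counts as a hit. On the receiving side the calculation gives N1-H7 measuring 1.44 Å, and for reference N1-H7 measuring 1.03 Å at the product end of the path. On this distance, the blind forecast of 1.30 Å for N1-H7 at the transition state came out 0.14 Å too short, which counts as a hit.

The carbon skeleton comes next. The calculation gives C2-C3 measuring 1.55 Å at the reactant end of the path and then C2-C3 measuring 2.02 Å at the transition state.

Distances say where the atoms are; bond orders say how much bonding is left. A word on terms: by bond order is meant the Wiberg bond order in the IAO basis, by charge the IAO charge. The calculation finds an O7-H7 bond order of 0.57 at the transition state and an N1-H7 bond order of 0.32. For the skeleton it finds a C2-C3 bond order of 0.41. Set side by side, the bond order of O7-H7 at the transition state, 0.57, is larger than that of C2-C3, 0.41. Put as progress, C2-C3 has made 56% of its change in bond order at the transition state, while N1-H7 has made 30% of its change in bond order and O7-H7 has made 29% of its change in bond order. The hydrogen is thus short of the midpoint of its journey, not somewhat past it as the forecaster had guessed. For the two bonds to hydrogen, along the path N1-H7 and O7-H7 change together. As for the course of the whole event, the path runs in one stage.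

Then the cost. One convention applies: unless something else is named, an energy here is an electronic energy at B3LYP-D3(BJ)/def2-SVP in the gas phase, and a barrier is counted from the minimum at the reactant end of the path. For the overall change the calculation gives a reaction energy in electronic energy between the minima at the two ends of the path at B3LYP-D3(BJ)/def2-SVP in the gas phase that comes to -21.8 kcal/mol. For the climb it gives a barrier in electronic energy above the minimum at the reactant end of the path at B3LYP-D3(BJ)/def2-SVP in the gas phase that comes to 19.4 kcal/mol. On the height, the blind forecast of 31.0 kcal/mol for the barrier in electronic energy above the minimum at the reactant end of the path at B3LYP-D3(BJ)/def2-SVP in the gas phase came out 11.6 kcal/mol too high.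

That leaves the place of the saddle point along the way from starting material to products. According to the calculation, on average the three forming and breaking bonds stand at 38% of their change in bond order at the transition state. On the look of the transition state, the blind forecast that the transition state would be central does not hold: this is an early transition state. With the geometries unchanged, a better level, ωB97M-V/def2-TZVP, gives this step a barrier of 30.1 kcal/mol and a reaction energy of -16.0 kcal/mol.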